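The first thought on seeing these structures goes to the ring that they close: `C[C:1](C)=[S+:9][O-:4].C[C:5]#[C:8]c1ccccn1>>C[C:1]1(C)[S:9][O:4][C:8](c2ccccn2)=[C:5]1C`. The product holds a five-membered ring of C1, S9, O4, C8 and C5. The step drawn here, read from left to right, is a 1,3-dipolar cycloaddition of a sulfine (a thiocarbonyl oxide) to an alkyne. Partner A is `C[C:1](C)=[S+:9][O-:4]`, which bears C1, O4 and S9, and partner B is `C[C:5]#[C:8]c1ccccn1`, which bears C5 and C8. In the drawn sulfine, S9 links C1 to O4, S9 bears the formal positive charge and O4 the formal negative charge; in the drawn product neither atom bears a charge. C1 carries two methyl groups, C5 carries one methyl group, and C8 carries the pyridyl ring. The two bonds that form are C1-C5 and O4-C8. C1-S9 drops to a single bond, and the triple bond between C5 and C8 appears as a double bond inside the new ring.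

The forecaster pictured the sulfine as a three-atom dipole running from carbon through sulfur to oxygen. The forecaster reasoned that the two methyl groups on C1 would push electron density toward that carbon, and it reasoned that the sulfur-oxygen end would be the more nucleophilic terminus. The forecaster argued that the pyridyl ring would polarize the triple bond and steer the oxygen end to C8; that polarity is probably mistaken, since the electron-poor ring tends to make the far carbon, C5, the electrophilic one. The methyl groups on C1 and C5 should hold back C1-C5, and O4-C8 should be the shorter of the two forming bonds at the transition state. The forecaster assumed that carbon-oxygen bonds would settle at shorter equilibrium lengths than carbon-carbon bonds, and it reasoned that this would widen the difference in forming distances. Alkynes should be less willing partners than alkenes. The pyridyl ring should be a mild activator, and the sulfine carbon should be a hard target for the alkyne. The forecaster thought that the reactive dipole would help, and it thought that a strongly exothermic closure would help as well. The forecaster inferred that the closure would gain from a new carbon-oxygen single bond and a carbon-carbon double bond conjugated to the pyridyl ring. The forecaster concluded that such a closure would have a central transition state with both forming bonds still long, and it judged the barrier from these opposing factors.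

Now the calculation, beginning with the course of the path. The path runs in one stage. The reacting atoms form a ring of five atoms at the transition state. The optimised structure has C1-C5 measuring 2.29 Å at the transition state; the forecast of 2.30 Å for C1-C5 came out 0.01 Å too long, which counts as a hit. The same structure has O4-C8 measuring 2.18 Å. The forecast of 2.05 Å for O4-C8 came out 0.13 Å too short, which counts as a hit. The path ends with C1-C5 measuring 1.53 Å at the product end of the path and O4-C8 measuring 1.38 Å.

The next question is how far each bond has come. By bond order is meant the Wiberg bond order in the IAO basis, by charge the IAO charge, at B3LYP-D3(BJ)/def2-SVP. The saddle point carries a C1-C5 bond order of 0.31 at the transition state and an O4-C8 bond order of 0.28. The three remaining bonds on the list stand at a C1-S9 bond order of 1.30, a C5-C8 bond order of 2.36 and an S9-O4 bond order of 1.14. C1-C5 has made 32% of its change in bond order, and O4-C8 has made 27% of its change in bond order. The two forming bonds have made 29% of their change in bond order on average, and the structure has a synchronicity of 0.92 at the transition state. The blind forecast that the transition state would be central does not hold: the transition state is early.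

What remains is the energy of the step. Here, unless something else is named, an energy here is an electronic energy at ωB97M-V/def2-TZVP on geometries from B3LYP-D3(BJ)/def2-SVP in the gas phase, and a barrier is counted from the separated molecules. The whole step has a reaction energy in electronic energy between the separate, relaxed molecules of the two sides at ωB97M-V/def2-TZVP//B3LYP-D3(BJ)/def2-SVP in the gas phase that comes to -47.2 kcal/mol. Each partner pays for its change of shape at the saddle point: the electronic distortion energy of partner A at B3LYP-D3(BJ)/def2-SVP in the gas phase, 14.2 kcal/mol, is smaller than that of partner B, 15.4 kcal/mol. Between the two partners stands an electronic interaction energy of -14.7 kcal/mol between the two distorted partners at the transition state at B3LYP-D3(BJ)/def2-SVP in the gas phase. On the side of the frontier orbitals, the gap from the HOMO of partner A to the LUMO of partner B at B3LYP-D3(BJ)/def2-SVP, 5.2 eV, is larger than the gap from the HOMO of partner B to the LUMO of partner A at B3LYP-D3(BJ)/def2-SVP, 4.7 eV. With the saddle point and the minima on both sides kept as optimised at B3LYP-D3(BJ)/def2-SVP, the barrier in electronic energy above the separated molecules in the gas phase comes to 14.8 kcal/mol at B3LYP-D3(BJ)/def2-SVP, 19.9 kcal/mol at M06-2X/6-311+G(d,p), 18.3 kcal/mol at M06-2X/6-31G(d), 15.0 kcal/mol at PBE0-D3(BJ)/def2-SVP and 25.2 kcal/mol at ωB97M-V/def2-TZVP; the blind forecast of 22.0 kcal/mol for the barrier in electronic energy above the separated molecules at ωB97M-V/def2-TZVP//B3LYP-D3(BJ)/def2-SVP in the gas phase came out 3.2 kcal/mol too low.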